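`Fc1cc(F)cc([C:9](c2cc(F)cc(F)c2)=[O+:6][O-:3])c1.[NH3:1]`

C9 carries two difluorophenyl rings and a double bond to O6. O6 bears a formal positive charge and is joined to O3, which bears a formal negative charge and has no other neighbour. N1, on the other molecule, has hydrogen atoms around it and nothing else. The step as drawn is `Fc1cc(F)cc([C:9](c2cc(F)cc(F)c2)=[O+:6][O-:3])c1.[NH3:1]>>Fc1cc(F)cc([C:9](c2cc(F)cc(F)c2)([O:6][OH:3])[NH2:1])c1`. Partner A is `[O-:3][O+:6]=[C:9](c1cc(F)cc(F)c1)c1cc(F)cc(F)c1`, which bears O3, O6 and C9, and partner B is `[NH3:1]`, which bears N1 and H1. The step drawn here, read from left to right, is an addition of an N-H bond across a carbonyl oxide.

Which bonds have to change? Setting the two sides against each other settles this. Two bonds form, C9-N1 and O3-H1, and one breaks, N1-H1. C9-O6 drops to a single bond. So H1 moves from N1 to O3, and N1 ends up on C9, beside the two rings and O6. This leaves several things open. How close are the reacting atoms at the saddle point? How far has each bond come there? Which partner gives up electrons?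

Geometry comes first. The optimised transition state has lengths of 2.00 Å for C9-N1 and 1.70 Å for O3-H1 and 1.06 Å for N1-H1 at the transition state. On the reactant side, the bond that breaks starts from N1-H1 measuring 1.03 Å at the reactant end of the path.

How far has each bond travelled? For this question, by bond order is meant the Wiberg bond order in the IAO basis, by charge the IAO charge, at B3LYP-D3(BJ)/def2-SVP. At the saddle point, C9-N1 has covered 39% of the way to its product bond order at the transition state, and O3-H1 has covered 15% of the way to its product bond order. For the bond that breaks, N1-H1 has covered 16% of the way to its product bond order. C9-N1 is further along than O3-H1 at the transition state, and at the transition state, C9-N1 is further along than N1-H1. The link between C9 and O6 stands at a bond order of 1.28 for C9-O6 at the transition state.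

Do the two bonds at H1 move as a pair? Along the path O3-H1 and N1-H1 change together, and at the transition state, N1-H1 and O3-H1 are about equally far along.

Where does this point lie on the whole path? The three forming and breaking bonds have made 24% of their change in bond order on average at the transition state, and the transition state is early. Along the path the bonds change in one stage.

Which partner gives up electrons? The frontier orbitals come first: the gap from the HOMO of partner B to the LUMO of partner A at B3LYP-D3(BJ)/def2-SVP, 3.7 eV, is smaller than the gap from the HOMO of partner A to the LUMO of partner B at B3LYP-D3(BJ)/def2-SVP, 7.9 eV. The charges then speak for the atoms involved. N1 goes from a charge of -0.72 e on N1 at the reactant end of the path to a charge of -0.55 e on N1 at the transition state. O3 goes from a charge of -0.45 e on O3 at the reactant end of the path to a charge of -0.52 e on O3 at the transition state.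

How high is the barrier? Unless something else is named, barriers are counted from the complex of the two partners and given in electronic energy, in the gas phase, at ωB97M-V/def2-TZVP//B3LYP-D3(BJ)/def2-SVP. The calculation gives a barrier that comes to 5.3 kcal/mol above the complex of the two partners, in electronic energy at ωB97M-V/def2-TZVP//B3LYP-D3(BJ)/def2-SVP in the gas phase.

Where does the step end? Beyond the saddle point lies the product, with a -34.7 kcal/mol reaction energy between the minima at the two ends of the path, in electronic energy at ωB97M-V/def2-TZVP//B3LYP-D3(BJ)/def2-SVP in the gas phase.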